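Problem. For the ring expansion `C=[C:7]1O[C@H:3]1/[C:6](C)=[N:9]/N>>C=[C:7]1O[CH:3]=[C:6](C)[N:9]1N`, how high is the barrier, and what is the reaction energy? On the convention of the answer: what follows is electronic energy at B3LYP-D3/TZVP in the gas phase wherever nothing else is named, with each barrier counted from the reactant as the data set optimised it on its own. Bond orders and charges are ours, at B3LYP-D3(BJ)/def2-SVP on the geometries of the RGD1 data set; the energies are that set's own, at B3LYP-D3/TZVP; the set assigned the saddle point to this reaction with a trained classifier, and it reports no path followed from it at a DFT level. The data set lists this step in the opposite direction: the side told here as the reactant is the one that it lists as the product, and the barrier told here is counted from the data set's own energies of the saddle point and of that side.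

Solution. Begin with the structures as drawn. The reactant `C=[C:7]1O[C@H:3]1/[C:6](C)=[N:9]/N` holds a three-membered ring made of C7, the oxygen atom and C3. C7 carries a methylene group outside the ring. C3 carries one hydrogen and the carbon C6, which bears a methyl group and is doubly bonded to N9; N9 in turn bears an amino group. The product `C=[C:7]1O[CH:3]=[C:6](C)[N:9]1N` is a five-membered ring made of C7, the oxygen atom, C3, C6 and N9. The oxygen atom is bonded to C7 and to C3 on both sides, and the methylene group stands on C7 on both sides.

Setting the two drawings side by side gives the bonds. C7-C3 breaks. N9-C7 forms. N9-C6 drops to a single bond. C6-C3 rises to a double bond. The reacting atoms C7, C3, C6 and N9 make a ring of four atoms at the transition state.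

What can be said of the barrier from the drawings alone? The forecaster reasoned that opening the three-membered ring with its exocyclic double bond would give the step a clear driving force. It reasoned that the electrons of the stretching bond should lean toward C3, where C6 and N9 could spread the negative charge. The forecaster thought that the positive charge growing on C7 would be spread over the oxygen atom and the methylene group, but it was mistaken about the methylene group, whose π bond lies at right angles to the emptying orbital and cannot share that charge. The forecaster argued that the amino group should make N9 a good nucleophile toward C7. With both charges delocalised, one would expect ring opening to run ahead of ring closure, so that the breaking bond should be clearly stretched while the new contact should still be the longer of the two. The forecaster expected a price for bending N9 round to C7 through the four-atom arc, but it judged that the barrier should stay moderate.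

Now the geometry of the saddle point. The calculation gives lengths of 1.81 Å for C7-C3 and 2.05 Å for N9-C7 at the transition state. On the breaking bond: the forecast of 2.05 Å for C7-C3 came out 0.24 Å too long. On the forming bond: the forecast of 2.25 Å for N9-C7 came out 0.20 Å too long.

The next question is how far each bond has changed there. For the words used: by bond order is meant the Wiberg bond order in the IAO basis, by charge the IAO charge, at B3LYP-D3(BJ)/def2-SVP on the data set's geometries. The calculation gives a bond order of 0.48 for C7-C3 at the transition state and a bond order of 0.37 for N9-C7. On the share of each change: C7-C3 has made 53% of its change in bond order, and N9-C7 has made 34% of its change in bond order. On the two compared: at the transition state, N9-C7 is less advanced than C7-C3. The two bonds of the bridge show a bond order of 1.48 for N9-C6 at the transition state and a bond order of 1.30 for C6-C3. On the mean of the forming and breaking pair: on average the two forming and breaking bonds stand at 43% of their change in bond order, and this is a central transition state.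

The question of charge separation is put to the three atoms at the ends of the changing bonds. The calculation finds C7 with a charge of 0.27 e at the transition state, N9 with a charge of -0.15 e and C3 with a charge of -0.07 e.

Now the energies. For the climb to the saddle point the calculation gives a barrier of 56.4 kcal/mol in electronic energy at B3LYP-D3/TZVP in the gas phase (above the reactant as the data set optimised it on its own). On the barrier: the blind forecast of 24.0 kcal/mol for the barrier in electronic energy at B3LYP-D3/TZVP in the gas phase (above the reactant as the data set optimised it on its own) came out 32.4 kcal/mol too low. For the two sides set against each other the calculation gives a reaction energy of -19.7 kcal/mol in electronic energy at B3LYP-D3/TZVP in the gas phase (between the molecules of the two sides, each as the data set optimised it on its own). For the back reaction the calculation gives a reverse barrier in electronic energy at B3LYP-D3/TZVP in the gas phase (above the product as the data set optimised it on its own) that comes to 76.1 kcal/mol.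

Answer: a barrier of 56.4 kcal/mol in electronic energy at B3LYP-D3/TZVP in the gas phase (above the reactant as the data set optimised it on its own); a reaction energy of -19.7 kcal/mol in electronic energy at B3LYP-D3/TZVP in the gas phase (between the molecules of the two sides, each as the data set optimised it on its own).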